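In `C=CC[N+:7](=[CH2:4])[O-:6].NC(=O)[CH:5]=[CH2:8]>>C=CC[N:7]1[CH2:4][C@H:5](C(N)=O)[CH2:8][O:6]1`, the new bonds C4-C5 and O6-C8 have to form, and C4-N7 and C5-C8 each drop to a single bond; no bond of the drawn structures breaks. One reactant, `C=CC[N+:7](=[CH2:4])[O-:6]`, is a nitrone: N7 is doubly bonded to the methylene carbon C4, singly bonded to O6, and carries an allyl group. As drawn, N7 bears a formal positive charge and O6 a formal negative one, and the three atoms C4, N7 and O6 make up the unit that adds across a double bond. The other reactant, `[CH2:8]=[CH:5]C(N)=O`, is acrylamide: C8 is its unsubstituted methylene end, and C5 is the vinyl carbon that bears the carboxamide group. The two ends of this double bond go to different atoms of the nitrone: C5 joins C4, and C8 joins O6. The product `C=CC[N:7]1[CH2:4][C@H:5](C(N)=O)[CH2:8][O:6]1` therefore holds a ring of five atoms, running N7, C4, C5, C8, O6, with N7 and O6 as ring neighbours, drawn singly bonded on both sides of the arrow. The formal charges on N7 and O6 are gone in this product, and both atoms are neutral as drawn. C5 keeps the carboxamide group and is a stereocentre in the product, while C4 and C8 are ring methylene groups. The allyl group on N7 stays as it is, and its carbon-carbon double bond takes no part in the step. Both new bonds belong to the same step, which passes through a single saddle point. At that saddle point the reacting atoms form a ring of five atoms, and its shape is exo, with the amide carbonyl group s-trans to the reacting C5-C8 double bond. How high is this saddle point? Energies are electronic, at B3LYP-D3(BJ)/def2-SVP; the barrier is counted from the complex of the two partners; each number in a solvent rests on single points at the gas-phase geometries and is set against the gas phase; 0.5 kcal/mol or less counts as about the same. The calculation gives this cycloaddition a barrier of 16.1 kcal/mol in the gas phase. In the conductor-like model acetonitrile raises the barrier by 0.1 kcal/mol and toluene leaves it unchanged to the tenth of a kcal/mol: both count as about the same as in the gas phase. In SMD acetonitrile lowers the barrier by 0.4 kcal/mol and toluene raises it by 0.1 kcal/mol: both count as about the same as in the gas phase. For each solvent the two continuum models, the conductor-like one and SMD, give barriers within 0.5 kcal/mol of each other. By charge is meant the IAO charge. The labelled atoms are the carbon C4, the nitrogen N7 and the oxygen O6 of the nitrone and the vinyl carbons C5 and C8 of acrylamide; at them C4-C5 and O6-C8 form, C4-N7 and C5-C8 each drop to a single bond, and N7-O6 is drawn as a single bond on both sides. The labelled atoms bear 0.26 e less charge, whatever its sign, at the transition state than at the reactant end of the path. In every 100 steps computed alike whose labelled atoms bear over 0.10 e less charge, signs aside, at the transition state, acetonitrile in the conductor-like model lowers the barrier in 31, raises it in 34 and leaves it about the same in 35: this step belongs to the 35 with about the same barrier; in SMD acetonitrile leaves this step's barrier about the same.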